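The heavy atoms of the bonds to be made and broken are labelled in `C[CH2:8][OH:3].COC(OC)/[CH:4]=[N:5]/C>>C[CH:8]=[O:3].COC(OC)[CH2:4][NH:5]C`: H8-C4 and H3-N5 form, and H8-C8 and O3-H3 break. The step drawn here, read from left to right, is an uncatalysed transfer of two hydrogens from an alcohol to an imine. The alcohol is ethanol, `C[CH2:8][OH:3]`, in which C8 carries a methyl group, H8, another hydrogen and O3, and O3 carries H3. The imine, `C/[N:5]=[CH:4]/C(OC)OC`, has its double bond between C4 and N5. N5 carries a methyl group, and C4 carries one hydrogen and an acetal carbon with two methoxy groups. H8 and H3 stand on neighbouring atoms of ethanol, and they arrive on neighbouring atoms of the imine. C8-O3 rises to a double bond, and C4-N5 drops to a single bond. The products are acetaldehyde, `C[CH:8]=[O:3]`, with its carbonyl group at C8, and the amine `C[NH:5][CH2:4]C(OC)OC`, in which C4 is a methylene carbon between the acetal carbon and N5, and N5 bears the former H3 and a methyl group. All barriers rest on electronic energies from B3LYP-D3(BJ)/def2-SVP; barriers are heights above the separated molecules; no structure was relaxed in a solvent model: each such model acts on the gas-phase geometries as they are. In the gas phase this step's barrier is 18.6 kcal/mol; in a conductor-like polarizable continuum model of acetonitrile it is 19.9 kcal/mol; that makes a shift of +1.3 kcal/mol. Looking at all 167 counted steps of this class, the same change of medium shifts the barrier by +1.3 kcal/mol in the median, and by +0.6 kcal/mol to +1.9 kcal/mol in eight of ten; this step, itself counted, lies within that span. Should a further step of the class come up, the estimate of the barrier in the conductor-like model of acetonitrile is the value in the gas phase plus 1.3 kcal/mol; that estimate has a margin of 0.7 kcal/mol, the farthest that the span runs from its median; that margin is on the change of medium alone; with 0.7 kcal/mol of margin on 1.3 kcal/mol, eight cases of ten share the sign of the shift, while its size runs from +0.6 kcal/mol to +1.9 kcal/mol. For the step at hand, 18.6 kcal/mol plus 1.3 kcal/mol gives 19.9 kcal/mol, the very value computed in the conductor-like model of acetonitrile, to the tenth; the barrier in the gas phase, left as it is, lies 1.3 kcal/mol from the value computed in the conductor-like model of acetonitrile. B3LYP-D3(BJ)/def2-SVP puts this step's gas-phase barrier too low: on the same geometries ωB97M-V/def2-TZVP gives 29.6 kcal/mol.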